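The bonds to make and break stand in `COC/[CH:8]=[CH:3]/[CH+][CH:9]=[CH2:4]>>COC[C@H:8]1[CH2:4][CH+:9]C=[CH:3]1`: C4-C8 has to be made, and C4-C9 and C3-C8 each have to give up one bond of a double bond. As drawn, from left to right, this step is a 4 pi electrocyclic ring closure of a pentadienyl cation.

The reactant is an open chain of five carbons carrying a positive charge, drawn on the middle carbon, which has no label. On one side of that carbon stands C3, double-bonded to C8; on the other stands C9, double-bonded to C4. The five carbons run C8, C3, the middle carbon, C9, C4, so the two ends of the chain are C8 and C4. C4 is a methylene end with two hydrogens. C8 carries one hydrogen and a methoxymethyl group: a methylene joined to an oxygen, which in turn bears a methyl. That group is the one substituent on the chain, and it is the same on both sides of the arrow. The C3-C8 double bond is drawn trans, with the methoxymethyl group and the cationic carbon on opposite sides. C3, the middle carbon and C9 each carry one hydrogen.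

C4-C8 forms, so the chain ends join. C4-C9 drops to a single bond, and C3-C8 drops to a single bond. New in the product is a five-membered carbon ring closed by C4-C8. C8 is now a ring stereocentre bearing one hydrogen and the methoxymethyl group, and C4 is a ring methylene. The one double bond in the ring stands between C3 and the unlabelled carbon, and the positive charge is drawn on C9.

On geometries from B3LYP-D3(BJ)/def2-SVP throughout: electronic energies in the gas phase, with barriers from the reactant at its lowest located minimum. -1.4 kcal/mol: by so much this step's barrier moves from M06-2X/def2-TZVP, 12.5 kcal/mol, to ωB97M-V/def2-TZVP, 11.1 kcal/mol. Of its class 87 steps are computed alike: for them that move has a median of -1.2 kcal/mol, and eight of ten lie between -1.7 kcal/mol and -0.7 kcal/mol: this step lies inside that span. What to allow for on a next step of this class computed alike: 0.5 kcal/mol around the barrier at M06-2X/def2-TZVP with the class's median added, as in eight of ten or more of these steps. For this step too the sum came within the allowance: 11.3 kcal/mol, 0.2 kcal/mol from its barrier at ωB97M-V/def2-TZVP; with nothing added the two barriers lie 1.4 kcal/mol apart; this step is one of the 87 steps counted.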